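Start with what sits at the reacting atoms, as drawn: `C[C:3](C)=[CH:7]N.C[C:1](N)=[O:5]>>C[C@@:1]1(N)[O:5][C:3](C)(C)[C@@H:7]1N`.

The class of this step gathers steps that start from two molecules, drawn from a public data set and recomputed alike, in each of which, as here, a carbon-carbon bond forms, a carbon-oxygen bond forms, a carbon-carbon double bond becomes a single bond and a carbon-oxygen double bond becomes a single bond. Membership goes by the changing bonds and by which of them share an atom, not by what else the molecules bear; the largest member has 10 non-hydrogen atoms.

In `C[C:3](C)=[CH:7]N`, an enamine, the carbon-carbon double bond runs between C3 and C7; C3 carries two methyl groups, and C7 carries an amino group and one hydrogen. The partner `C[C:1](N)=[O:5]` is acetamide: C1 carries a methyl group and an amino group and is double-bonded to O5. Two bonds form between the molecules: C1-C7 joins the amide carbon to the amino-bearing end of the double bond, and O5-C3 joins the amide oxygen to the end with the two methyl groups. C3-C7 drops to a single bond, and C1-O5 drops to a single bond. At the saddle point the reacting atoms form a ring of four atoms. In `C[C:3]1(C)[O:5][C@@:1](C)(N)[C@H:7]1N` the new ring holds one oxygen and three carbons: C1 is now a saturated carbon bearing oxygen and nitrogen, C3 a saturated carbon bearing oxygen and two methyl groups, and C7 a saturated carbon bearing nitrogen and one hydrogen. C1 and C7 are drawn as stereocentres.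

On geometries from B3LYP-D3(BJ)/def2-SVP throughout: electronic energies in the gas phase, with barriers from the separated molecules. -7.9 kcal/mol: by so much this step's barrier moves from B3LYP/def2-SVP, 64.6 kcal/mol, to B3LYP-D3(BJ)/def2-SVP, 56.7 kcal/mol. That move has a median of -5.7 kcal/mol in its class (193 steps computed alike) and runs from -7.1 kcal/mol to -4.8 kcal/mol in eight of ten: this step lies under the lower end of that span. The barrier at B3LYP-D3(BJ)/def2-SVP of a next step computed alike is estimated by its barrier at B3LYP/def2-SVP with the class's median added, give or take 1.4 kcal/mol: the sum lay that near in eight of ten or more of the steps counted. Taken as it is, this step's barrier at B3LYP/def2-SVP misses the one at B3LYP-D3(BJ)/def2-SVP by 7.9 kcal/mol; with the median added it reads 58.9 kcal/mol and misses by 2.2 kcal/mol: outside the allowance. This step belongs to the 193 steps counted.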